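Bonds to make in `[CH:4]#[N+:8][S-:5].c1coc([CH:3]=[O:1])n1>>c1coc([C@@H:3]2[S:5][N:8]=[CH:4][O:1]2)n1`: C4-O1 and S5-C3. Nothing is broken outright: C4-N8 is triple on the reactant side and double in the product, and O1-C3 drops to a single bond.

As drawn, from left to right, this step is a 1,3-dipolar cycloaddition of a nitrile sulfide to a carbonyl group.

The nitrile sulfide is a chain of three atoms: C4, carrying one hydrogen, is triple-bonded to N8, and N8 is singly bonded to S5. N8 has a formal positive charge and S5 a formal negative charge. The other reactant is an aldehyde: C3 carries one hydrogen, is double-bonded to O1, and is attached to an oxazole ring at the ring carbon between the ring oxygen and the ring nitrogen.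

The product has no formal charges and holds one new five-membered ring beside the oxazole. That new ring runs C3, S5, N8, C4, O1 and back to C3. C3 now has four different groups on it, namely hydrogen, the oxazole ring, O1 and S5, and the drawing gives this stereocentre one configuration.

Each reaction energy is taken between the separate, relaxed molecules of the two sides; the two levels differ in how the energy is computed, not in the structures: the geometries are those of B3LYP-D3(BJ)/def2-SVP; the energies are electronic, in the gas phase.

At B3LYP-D3(BJ)/def2-SVP this step's reaction energy is -33.8 kcal/mol; at ωB97M-V/def2-TZVP it is -41.9 kcal/mol; that is a shift of -8.1 kcal/mol.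

Among the 63 steps counted for this class, shifts run from -10.0 kcal/mol to -6.9 kcal/mol in eight cases of ten, with a median of -8.3 kcal/mol; among those counted, this step lies inside that span.

For a further step in this class, its reaction energy at B3LYP-D3(BJ)/def2-SVP less 8.3 kcal/mol stands for the one at ωB97M-V/def2-TZVP, give or take 1.7 kcal/mol, as far as that span reaches from the median; it is the shift's spread that the margin measures: how near either level comes to the true value is another matter.

For this step the rule yields -33.8 kcal/mol less 8.3 kcal/mol, that is -42.1 kcal/mol; at ωB97M-V/def2-TZVP the calculation gives -41.9 kcal/mol, a gap of 0.2 kcal/mol, inside the margin.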